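`C1CC1[N+:4](=[CH2:9])[O-:3].O=C1OC[CH:1]=[CH:2]1>>O=C1OC[C@@H:1]2[O:3][N:4](C3CC3)[CH2:9][C@H:2]12`

`CC[N+:4](=[CH2:9])[O-:3].O=C1OC[CH:1]=[CH:2]1>>CC[N:4]1[CH2:9][C@@H:2]2C(=O)OC[C@@H:1]2[O:3]1`

The two reactions drawn here belong to one class: read from left to right, each is a 1,3-dipolar cycloaddition of a nitrone to an alkene.

What stays the same in both the cyclopropyl member and the ethyl member is the alkene and the reacting frame of the nitrone. The alkene is a five-membered cyclic ester: its ring holds the double bond between C2 and C1, with C2 attached to the carbonyl carbon and C1 to the ring methylene, which carries the ring oxygen. The nitrone has a methylene end, C9, double-bonded to N4, which carries a formal positive charge and a single bond to O3, which carries a formal negative charge. In both members two bonds form, C9-C2 and O3-C1, and no bond is drawn as breaking; C9-N4 drops to a single bond, C2-C1 drops to a single bond, and the formal charges on N4 and O3 disappear. The one group that is changed stands on N4: a cyclopropyl group in the cyclopropyl member, an ethyl group in the ethyl member. N4 itself receives no new bond; its neighbours C9 and O3 each receive one. Each product is bicyclic: a five-membered ring of O3, N4, C9, C2 and C1 is fused to the ester ring at C2 and C1, and N4 keeps its cyclopropyl or ethyl group.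

No structure is optimised anew in the solvent model: the geometries are the gas-phase ones; which barrier is the lower is said only for gaps over 1.0 kcal/mol; all barriers here are electronic energies from one level, B3LYP-D3(BJ)/def2-SVP; a barrier means, for both members, the height above the separated molecules.

In the gas phase the calculation gives 6.3 kcal/mol for the cyclopropyl member and 3.3 kcal/mol for the ethyl member, a gap of 3.0 kcal/mol with the ethyl member as the lower.

The cyclopropyl member comes to a barrier of 7.4 kcal/mol in a conductor-like polarizable continuum model of toluene, the ethyl member to one of 4.9 kcal/mol; the ethyl member's is the lower by 2.5 kcal/mol.

With the change of medium the cyclopropyl member's barrier moves by +1.1 kcal/mol and the ethyl member's by +1.6 kcal/mol; with its sign, as the ethyl member's barrier less the cyclopropyl member's, the gap reads -3.0 kcal/mol and then -2.5 kcal/mol: a move of 0.5 kcal/mol.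

Taking the counted pairs of the class together, 161 pairs of 208 reactions, a barrier's move has a median size of 1.5 kcal/mol, a gap's move one of 0.2 kcal/mol, and eight of ten gaps move by no more than 0.5 kcal/mol; where the gap is called in the gas phase, in 97 pairs, the order holds in the conductor-like model of toluene in 87, turns in none and is too close to call in 10; the count holds this pair too.

As for a further pair of this class, take the gap in the gas phase as the estimate of the gap in the conductor-like model of toluene, usually to within 0.5 kcal/mol; against a gap's 0.2 kcal/mol, a barrier's own median move is 1.5 kcal/mol: twice as much or more; the 0.5 kcal/mol comes from the spread of the gaps' moves and holds nothing of the error of the continuum model.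

This pair's own move of the gap, 0.5 kcal/mol, lies within the 0.5 kcal/mol of eight in ten; the ethyl member has the lower barrier in the gas phase and in the conductor-like model of toluene alike: the order holds.

How often such an estimate holds was counted on some computed cases of the class; for further cases it may hold less often.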